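Bonds to make and break in `C[SiH:9](C)[CH2:5]/[CH:7]=[CH:1]/[N+](=O)[O-]>>C[SiH:9](C)[C@H:1]([N+](=O)[O-])[CH:7]=[CH2:5]`: Si9-C1 forms and Si9-C5 breaks. As drawn, from left to right, this step is a 1,3-silyl shift of an allylsilane.

The reactant is an open chain of three carbons, C5, C7 and C1, with silicon at one end and a nitro group at the other. Si9 carries two methyl groups and one hydrogen, and its fourth bond goes to C5. C5 is a methylene carbon with two hydrogens. C7 bears one hydrogen, with a single bond to C5 and a double bond to C1. C1 bears one hydrogen and the nitro group, joined through its nitrogen. That nitrogen is drawn with a formal plus charge and one of its oxygens with a formal minus charge, and the molecule is neutral overall. The double bond is drawn trans: C5 and the nitrogen lie on opposite sides of it.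

Silicon has to leave the carbon at one end of the chain and take up the carbon at the other end, with C7 between them. The carbon backbone changes as well: C5-C7 rises to a double bond and C7-C1 drops to a single bond. In the product, C1 bears silicon, the nitro group, one hydrogen and a vinyl group made of C7 and C5. Those are four different substituents, and C1 is drawn as a stereocentre. The two methyl groups and the hydrogen on silicon stay where they were.

Gas phase, electronic energies, barriers from the reactant at its lowest located minimum; the geometries come from B3LYP-D3(BJ)/def2-SVP. This step's barrier is 40.7 kcal/mol at M06-2X/def2-TZVP and 42.7 kcal/mol at ωB97M-V/def2-TZVP: it moves by +2.0 kcal/mol. Over 138 steps of the class, computed alike, that change has a median of +1.5 kcal/mol; its middle eight tenths run from +1.1 kcal/mol to +2.0 kcal/mol: this step lies at the upper edge of that span. The barrier at M06-2X/def2-TZVP with the class's median added came within 0.5 kcal/mol of the barrier at ωB97M-V/def2-TZVP in eight of ten or more of these steps: allow for as much on a next step of the class. This step's own sum, 42.2 kcal/mol, misses its barrier at ωB97M-V/def2-TZVP by 0.5 kcal/mol: within the allowance; without the median added the miss is 2.0 kcal/mol; this step is itself among the 138 steps counted.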